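Let us read the drawing before anything else. The reactant is `C=[C:6](O)[C:2](=O)[NH:7]C`. C6 carries a hydroxyl group and a terminal methylene group, and it is bonded to the carbonyl carbon C2. C2 is bonded to N7, and N7 carries a methyl group and the hydrogen H7. The products are `C[N:7]=[C:2]=O` and `C=[CH:6]O`.

What has to change? In the products the former H7 sits on C6, so C6-H7 forms and N7-H7 breaks. The two fragments are separate molecules, so C2-C6 breaks. N7-C2 is drawn single in the reactant and double in the product, so it rises to a double bond. The four atoms H7, N7, C2 and C6 make up a four-membered ring of reacting atoms at the saddle point.

What would one say from the structures alone? The forecaster reasoned that a hydrogen bridging two atoms with only one atom between them would be badly placed for transfer. It reasoned that the amide delocalisation would have to be given up as well, so the barrier should be large. The forecaster thought that the hydroxyl and methylene groups on the accepting carbon would ease the cost somewhat. The forecaster judged that the transition state should look product-like, so the bond from nitrogen to hydrogen would be stretched while the bond from carbon to hydrogen would be only partly made. It expected the breaking of the one to be further along than the making of the other.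

Now we look at the saddle point itself. The calculation gives lengths of 1.32 Å for C6-H7 and 1.40 Å for N7-H7 and 1.88 Å for C2-C6 at the transition state. On the forming bond to hydrogen: the forecast of 1.45 Å for C6-H7 came out 0.13 Å too long, which counts as a hit. On the breaking bond to hydrogen: the forecast of 1.30 Å for N7-H7 came out 0.10 Å too short, which counts as a hit.

How far has each bond come? For that we need a measure: bond orders are Wiberg bond orders in the IAO basis and charges are IAO charges, at B3LYP-D3(BJ)/def2-SVP on the data set's geometries. The calculation gives a bond order of 0.43 for C6-H7 at the transition state and a bond order of 0.33 for N7-H7. As shares of the change: C6-H7 has made 46% of its change in bond order, and N7-H7 has made 63% of its change in bond order. On these two bonds: the blind forecast that N7-H7 would be further along than C6-H7 at the transition state has the numbers leaning in its favour: they put N7-H7 ahead, though not by enough on every measure for a firm call. For the carbon-carbon bond we find that C2-C6 has made 52% of its change in bond order at the transition state. The bond that stays, between nitrogen and the carbonyl carbon, shows a bond order of 1.50 for N7-C2. Over the whole ring, on average the three forming and breaking bonds stand at 54% of their change in bond order, and the calculation gives a synchronicity of 0.91 at the transition state. On where the saddle point stands between the two sides: this is a central transition state.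

Where does the charge sit on the hydrogen in the ring? The calculation puts 0.28 e on H7 at the transition state, between -0.40 e on N7 and 0.02 e on C6.

Only now do we ask how high the barrier is. Our convention first: the level is B3LYP-D3/TZVP in the gas phase and the energies are given in electronic energy, unless something else is named; a barrier is counted from the reactant as the data set optimised it on its own. The RGD1 data set gives the energies, at B3LYP-D3/TZVP; ours, on the set's geometries, are the bond orders and charges, at B3LYP-D3(BJ)/def2-SVP; the set assigned the saddle point to this reaction with a trained classifier, and it reports no path followed from it at a DFT level. The calculation gives an 81.5 kcal/mol barrier in electronic energy at B3LYP-D3/TZVP in the gas phase (above the reactant as the data set optimised it on its own). On that height: the blind forecast of 58.0 kcal/mol for the barrier in electronic energy at B3LYP-D3/TZVP in the gas phase (above the reactant as the data set optimised it on its own) came out 23.5 kcal/mol too low. How do the two sides compare? The calculation gives a 19.9 kcal/mol reaction energy in electronic energy at B3LYP-D3/TZVP in the gas phase (between the molecules of the two sides, each as the data set optimised it on its own). For the back reaction, isocyanate plus enol giving the amide, the calculation gives a 61.6 kcal/mol reverse barrier in electronic energy at B3LYP-D3/TZVP in the gas phase (above the separate products, each as the data set optimised it on its own).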